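Notes to self, start from the drawing: `CC/[CH:2]=[N+:7](/C)[O-:6].COCC[C:9]#[CH:3]>>CC[C@H:2]1[N:7](C)[O:6][CH:3]=[C:9]1CCOC`. C2 carries an ethyl group and a hydrogen and is double-bonded to N7, which bears a methyl group and a formal plus charge. O6 sits on N7 with a formal minus charge. On the other partner, C3 is the terminal alkyne carbon with its hydrogen, and C9 carries the methoxyethyl chain. C2-C9 and O6-C3 are the two new bonds, C2-N7 drops to a single bond, and the drawn product is a ring of five atoms. The step drawn here, read from left to right, is a 1,3-dipolar cycloaddition of a nitrone to an alkyne.

What should this cost? The forecaster judged the methoxyethyl chain to be an unactivated substituent with no conjugating or withdrawing character. It reasoned that neither partner was tuned toward a fast reaction. The barrier should then be typical of an unactivated nitrone and alkyne. And the energy released? The forecaster reasoned that one pi bond of the alkyne and the pi system of the nitrone would be traded for two new sigma bonds, and that this should make the step clearly downhill. It expected the loss of the nitrone's stabilisation and the ring itself to take back some of that gain.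

Now the height of the barrier. In what follows, unless the sentence names something else, read every energy as electronic energy at ωB97M-V/def2-TZVP on geometries from B3LYP-D3(BJ)/def2-SVP in the gas phase and every barrier as measured from the separated molecules. The calculation arrives at an 18.0 kcal/mol barrier in electronic energy above the separated molecules at ωB97M-V/def2-TZVP//B3LYP-D3(BJ)/def2-SVP in the gas phase for this saddle point. The blind forecast of 13.0 kcal/mol for the barrier in electronic energy above the separated molecules at ωB97M-V/def2-TZVP//B3LYP-D3(BJ)/def2-SVP in the gas phase proved 5.0 kcal/mol too low.

Next, the same structures at other levels. On the geometries optimised at B3LYP-D3(BJ)/def2-SVP, the saddle point's and those of the minima on both sides, the barrier in electronic energy above the separated molecules in the gas phase comes to 12.7 kcal/mol at B3LYP-D3(BJ)/def2-SVP, 14.3 kcal/mol at M06-2X/6-31G(d), 18.2 kcal/mol at ωB97X-D/6-311+G(d,p) and 18.0 kcal/mol at ωB97M-V/def2-TZVP. Taking the shifts singly, in electronic energy in the gas phase, the change from B3LYP-D3(BJ)/def2-SVP to M06-2X/6-31G(d)//B3LYP-D3(BJ)/def2-SVP raises the barrier, counted from the separated molecules, by 1.6 kcal/mol. Likewise, in electronic energy in the gas phase, the change from B3LYP-D3(BJ)/def2-SVP to ωB97X-D/6-311+G(d,p)//B3LYP-D3(BJ)/def2-SVP raises the barrier, counted from the separated molecules, by 5.5 kcal/mol.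

Last, where the step leads. The path closes with a reaction energy of -41.0 kcal/mol in electronic energy between the minima at the two ends of the path at ωB97M-V/def2-TZVP//B3LYP-D3(BJ)/def2-SVP in the gas phase. Its ends also show a reaction energy of -39.0 kcal/mol in electronic energy between the minima at the two ends of the path at B3LYP-D3(BJ)/def2-SVP in the gas phase. The step delivers a reaction energy of -47.2 kcal/mol in electronic energy between the separate, relaxed molecules of the two sides at ωB97M-V/def2-TZVP//B3LYP-D3(BJ)/def2-SVP in the gas phase. The blind forecast of -36.0 kcal/mol for the reaction energy in electronic energy between the separate, relaxed molecules of the two sides at ωB97M-V/def2-TZVP//B3LYP-D3(BJ)/def2-SVP in the gas phase proved 11.2 kcal/mol too high.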